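We begin with what the forecaster could see: the structures, the bonds that change, the level and the medium. It could see no number from any calculation, so every length, charge and energy was closed to it. We write the step on the board: `COC(=O)C[N@H+:7](C)[BH3-:3].C[CH:1]=[O:5]>>COC(=O)C[N:7](C)[BH2:3].C[CH2:1][OH:5]`. As drawn, from left to right, this step is a transfer of two hydrogens from an amine borane to a carbonyl group. Partner A is `[BH3-:3][N@@H+:7](C)CC(=O)OC`, which bears B3, H3, H7 and N7, and partner B is `C[CH:1]=[O:5]`, which bears C1 and O5. Reading the drawing, H3 moves from B3 to C1 and H7 moves from N7 to O5. So H3-C1 and H7-O5 form, while B3-H3 and H7-N7 break.

The forecaster reasoned that the boron-hydrogen bond was weak and hydridic, and that the carbonyl carbon was a good electrophile. It concluded that the hydride motion should lead. The nitrogen-hydrogen bond was thought to be strong. The forecaster assumed that the proton would come off only once the oxygen had begun to build up negative charge. H7 should therefore stay bound tightly to N7 and stretch only a little beyond its normal length. Its contact to O5 should still be long. With the hydride part advanced and the proton part lagging, the transition state should look central overall. Bringing two molecules into one tight, ordered ring should cost considerable entropy. The forecaster inferred that the free-energy barrier would stand clearly above the electronic barrier.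

Now we take up the calculation, starting from the proton H7. At the nitrogen, the path starts with an H7-N7 distance of 1.03 Å at the reactant end of the path, and the saddle point then has an H7-N7 distance of 1.18 Å at the transition state. The forecast of 1.10 Å for H7-N7 proved 0.08 Å too short, which counts as a hit. Moving across to the oxygen, the optimised structure has an H7-O5 distance of 1.32 Å. The forecast of 1.60 Å for H7-O5 proved 0.28 Å too long. For H3, the same saddle point has a B3-H3 distance of 1.38 Å beside an H3-C1 distance of 1.36 Å.

Next we ask about progress. The bond orders are of Wiberg's kind, in the IAO basis and the charges are IAO charges, at B3LYP-D3(BJ)/def2-SVP. B3-H3 has made 50% of its change in bond order at the transition state, and H3-C1 has made 48% of its change in bond order. At the transition state, B3-H3 and H3-C1 are about equally far along. Turning to H7, H7-N7 has made 34% of its change in bond order at the transition state, and H7-O5 has made 36% of its change in bond order. H7-O5 and H7-N7 are about equally far along at the transition state. Setting one hydrogen beside the other, at the transition state, H7-N7 is less advanced than B3-H3. Between the partners, partner A has given up 0.27 e of charge at the transition state, and partner B has taken up 0.27 e of charge at the transition state. On average the four forming and breaking bonds stand at 42% of their change in bond order at the transition state, and the calculation gives a synchronicity of 0.89 at the transition state. The blind forecast that the transition state would be central holds: the transition state is central.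

What remains for us is the energy. Energies are given in free energy (harmonic, 1 M) at ωB97M-V/def2-TZVP//B3LYP-D3(BJ)/def2-SVP in the gas phase and a barrier is counted from the separated molecules, unless something else is named. The step as a whole comes with a -16.3 kcal/mol reaction energy between the separate, relaxed molecules of the two sides, in free energy (harmonic, 1 M) at ωB97M-V/def2-TZVP//B3LYP-D3(BJ)/def2-SVP in the gas phase. Splitting the saddle point into its two partners, the 25.2 kcal/mol of electronic energy to distort partner A, the 16.2 kcal/mol of electronic energy to distort partner B and the electronic interaction energy of -37.6 kcal/mol between them add up to the barrier of 3.8 kcal/mol in electronic energy above the separated molecules at B3LYP-D3(BJ)/def2-SVP in the gas phase. Now we come to the climb itself. Level after level on the same structures (the saddle point and the minima on both sides, from B3LYP-D3(BJ)/def2-SVP), the barrier in free energy (harmonic, 1 M) above the separated molecules in the gas phase reads 13.0 kcal/mol at B3LYP-D3(BJ)/def2-SVP, 17.4 kcal/mol at M06-2X/6-311+G(d,p), 10.5 kcal/mol at PBE0-D3(BJ)/def2-SVP, 18.5 kcal/mol at ωB97X-D/6-311+G(d,p) and 20.0 kcal/mol at ωB97M-V/def2-TZVP. The blind forecast of 27.0 kcal/mol for the barrier in free energy (harmonic, 1 M) above the separated molecules at ωB97M-V/def2-TZVP//B3LYP-D3(BJ)/def2-SVP in the gas phase proved 7.0 kcal/mol too high.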